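Look at the structures on the board: `FC[C:6](CF)=[O+:2][O-:7].CC(C)[OH:5]>>CC(C)[O:5][C:6](CF)(CF)[O:2][OH:7]`. On the left, C6 carries two fluoromethyl groups and a double bond to O2. O2 has a formal plus charge and is joined to O7, which has the formal minus charge. Each fluorine sits one carbon away from C6. In the alcohol, O5 bears H5 and an isopropyl group. Partner A is `[O-:7][O+:2]=[C:6](CF)CF`, which bears O2, C6 and O7, and partner B is `CC(C)[OH:5]`, which bears H5 and O5. As drawn, from left to right, this step is an addition of the O-H bond of a single water or alcohol molecule across a carbonyl oxide, computed in the gas phase.

What has to change? Compare the two sides of the arrow. O5 ends up on C6, so C6-O5 forms. H5 ends up on O7, so O5-H5 breaks and O7-H5 forms. C6-O2 drops to a single bond. Now put yourself at the saddle point. How long are the three bonds there? The optimised structure has lengths of 1.97 Å for C6-O5 and 1.47 Å for O7-H5 and 1.07 Å for O5-H5 at the transition state. For scale, you can set beside them C6-O5 at 1.39 Å at the product end of the path and O7-H5 at 0.97 Å, and also O5-H5 at 0.98 Å at the reactant end of the path.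

A word on terms: bond orders are Wiberg bond orders in the IAO basis and charges are IAO charges, at B3LYP-D3(BJ)/def2-SVP. So how far has each bond come? C6-O5 has made 36% of its change in bond order at the transition state, O7-H5 has made 23% of its change in bond order, and O5-H5 has made 22% of its change in bond order. Where does that place the saddle point? The three forming and breaking bonds have made 27% of their change in bond order on average, and this is an early transition state. What about the two bonds to H5? Along the path O7-H5 and O5-H5 change together, and at the transition state, O7-H5 and O5-H5 are about equally far along. Does anything interrupt the path? In the calculation, the path runs in one stage. And the double bond drawn at C6-O2? The saddle point has a C6-O2 bond order of 1.34 at the transition state.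

Which partner gives electrons? Here, partner B has given up 0.10 e of charge at the transition state, and partner A has taken up 0.10 e of charge at the transition state. On the orbital side, the gap from the HOMO of partner B to the LUMO of partner A at B3LYP-D3(BJ)/def2-SVP, 4.9 eV, is smaller than the gap from the HOMO of partner A to the LUMO of partner B at B3LYP-D3(BJ)/def2-SVP, 7.9 eV.

Now you need energies. For these, unless something else is named, barriers are counted from the separated molecules and given in electronic energy, in the gas phase, at ωB97M-V/def2-TZVP//B3LYP-D3(BJ)/def2-SVP. What does it cost to bend each partner into shape? The electronic distortion energy of partner B at B3LYP-D3(BJ)/def2-SVP in the gas phase, 5.9 kcal/mol, is smaller than that of partner A, 17.3 kcal/mol. Once bent, the partners have an electronic interaction energy of -33.8 kcal/mol between the two distorted partners at the transition state at B3LYP-D3(BJ)/def2-SVP in the gas phase.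

How high is the barrier, then? Two figures describe the climb. One is a -6.6 kcal/mol barrier above the separated molecules, in electronic energy at ωB97M-V/def2-TZVP//B3LYP-D3(BJ)/def2-SVP in the gas phase. The other is a 5.8 kcal/mol barrier above the complex of the two partners, in electronic energy at ωB97M-V/def2-TZVP//B3LYP-D3(BJ)/def2-SVP in the gas phase. The minus sign means that the saddle point lies below the separated molecules, which first bind to a complex 12.4 kcal/mol below them. And where does the step end? The calculation arrives at a -50.2 kcal/mol reaction energy between the separate, relaxed molecules of the two sides, in electronic energy at ωB97M-V/def2-TZVP//B3LYP-D3(BJ)/def2-SVP in the gas phase.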